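`C[C:5]1=[CH:4][NH:8]C(=O)[CH2:7]1`

Two bonds to hydrogen have to break, C7-H7 and N8-H8, and one new bond, H8-H7, forms between the two atoms set free. The starting molecule is `C[C:5]1=[CH:4][NH:8]C(=O)[CH2:7]1`, a five-membered ring in which N8 and C7 stand on either side of the carbonyl carbon. Written with labels, the step is `C[C:5]1=[CH:4][NH:8]C(=O)[CH2:7]1>>C[C:5]1=[CH:7]C(=O)[N:8]=[CH:4]1.[H][H]`. The products are `C[C:5]1=[CH:7]C(=O)[N:8]=[CH:4]1` and `[H][H]`. As the hydrogens leave, the ring redraws its double bonds: C5-C7 rises to a double bond, C5-C4 drops to a single bond, and C4-N8 rises to a double bond. All of this happens in the same step, through a single saddle point.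

The saddle point and the minima on both sides of it were optimised at B3LYP-D3(BJ)/def2-SVP in the gas phase. Two other levels were then applied as single points on those same structures. For a review of this case the open questions are plain ones. How high is the barrier for expelling `[H][H]` from this ring? What does the choice of level do to that number? And what does it do to the energy of the reaction itself?

A convention comes before any energy: unless something else is named, an energy here is an electronic energy at B3LYP-D3(BJ)/def2-SVP in the gas phase, and a barrier is counted from the minimum at the reactant end of the path.

The shifts are taken up ahead of the absolute values. For this saddle point, going from B3LYP-D3(BJ)/def2-SVP to M06-2X/def2-TZVP//B3LYP-D3(BJ)/def2-SVP, in electronic energy in the gas phase, raises the barrier, counted from the minimum at the reactant end of the path, by 3.5 kcal/mol. With the second single-point level, going from B3LYP-D3(BJ)/def2-SVP to ωB97M-V/def2-TZVP//B3LYP-D3(BJ)/def2-SVP, in electronic energy in the gas phase, raises the barrier, counted from the minimum at the reactant end of the path, by 1.6 kcal/mol.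

The absolute values can now be set side by side in the same order of levels: the barrier in electronic energy above the minimum at the reactant end of the path in the gas phase, always with the saddle point and the minima on both sides as optimised at B3LYP-D3(BJ)/def2-SVP, comes to 88.3 kcal/mol at B3LYP-D3(BJ)/def2-SVP, 91.7 kcal/mol at M06-2X/def2-TZVP and 89.9 kcal/mol at ωB97M-V/def2-TZVP.

The energy of the reaction is treated in the same sequence. At the geometry's own level the calculation finds a reaction energy in electronic energy between the minima at the two ends of the path at B3LYP-D3(BJ)/def2-SVP in the gas phase that comes to 48.1 kcal/mol. The next level in the sequence yields a reaction energy in electronic energy between the minima at the two ends of the path at M06-2X/def2-TZVP//B3LYP-D3(BJ)/def2-SVP in the gas phase that comes to 47.6 kcal/mol. The remaining level returns a reaction energy in electronic energy between the minima at the two ends of the path at ωB97M-V/def2-TZVP//B3LYP-D3(BJ)/def2-SVP in the gas phase that comes to 46.8 kcal/mol.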